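`Clc1ccc(/[CH:9]=[S+:7]/[O-:4])cc1.c1coc([C:6]#[CH:1])c1`

C9 of `Clc1ccc(/[CH:9]=[S+:7]/[O-:4])cc1` bears one hydrogen and a para-chlorophenyl group, attached through the ring carbon opposite the chlorine; as drawn, this group stands trans to O4 across the carbon-sulfur double bond. S7 is bonded to C9 and O4 and carries a formal positive charge, O4 carries a formal negative charge, and the molecule is neutral overall. C9 and O4 are the two ends of the three-atom chain C9, S7, O4. In `c1coc([C:6]#[CH:1])c1`, C6 and C1 are the two carbons of a triple bond. C6 carries a furan ring, attached through the ring carbon next to the furan oxygen, and C1 is the terminal carbon, with one hydrogen.

The two ends of the chain add across the triple bond: C9 joins C1 in the new bond C9-C1, and O4 joins C6 in the new bond O4-C6. Two bonds form and none breaks. In the same step, C9-S7 drops to a single bond and C1-C6 drops to a double bond.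

The product `Clc1ccc([C@@H:9]2[S:7][O:4][C:6](c3ccco3)=[CH:1]2)cc1` contains a five-membered ring with sulfur and oxygen side by side. Read round the ring, its atoms are C9, S7, O4, C6 and C1, and the formal charges are gone. C9 is now a saturated ring carbon bearing its hydrogen and the para-chlorophenyl group; it is a stereocentre, drawn with one configuration. C6 keeps the furan ring and is bonded to O4, while C1 keeps its hydrogen and is bonded to C9. The aryl and furan groups therefore stand on ring atoms separated by C1.

44 reactions that we have computed ourselves make up a card of this reaction's class: each, as drawn, a 1,3-dipolar cycloaddition of a sulfine (a thiocarbonyl oxide) to an alkyne, each with a path that joins its two ends; all of them are computed here along the path that bonds the substituted carbon of the alkyne to the oxygen end of the dipole, and vary in the group trans to the oxygen on the thiocarbonyl S-oxide's hydrogen-bearing carbon and in the group on the triple bond; of this reaction the same holds, and the card was counted without it. Energies are electronic energies at ωB97M-V/def2-TZVP//B3LYP-D3(BJ)/def2-SVP in the gas phase; a barrier counts from the separated molecules. On the card the middle eight tenths of the barriers run from 15.9 kcal/mol to 20.4 kcal/mol, around a median of 17.9 kcal/mol: that median is the estimate for this reaction. With each member left out in turn, the median of the others misses its barrier by 1.3 kcal/mol on the mean and comes within two kcal/mol for 75% of them. Computed for this reaction itself, the barrier is 19.3 kcal/mol. That lies inside the span of the card's middle eight tenths. The estimate came out 1.4 kcal/mol too low, a miss about as large as the card's mean error of 1.3 kcal/mol. At the saddle point, for C9-C1 the card's middle eight tenths run from 2.06 Å to 2.24 Å; the median of all, 2.10 Å, is the estimate; the calculated length, 2.04 Å, lies 0.06 Å from it; for O4-C6 the card's middle eight tenths run from 2.13 Å to 2.42 Å; the median of all, 2.36 Å, is the estimate; the calculated length, 2.55 Å, lies 0.19 Å from it. Of the two forming bonds, estimate and calculation have the same one as the longer: O4-C6. Judged by how far the bond changes have come, the transition state is early.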